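`C[C:7](C#N)=[N+:4]=[N-:1].[CH:3]#[CH:5]`

The ring of atoms in which the bonds change holds five reacting atoms at the saddle point, C7, N4, N1, C5 and C3, in the reaction as drawn: `C[C:7](C#N)=[N+:4]=[N-:1].[CH:3]#[CH:5]>>C[C@:7]1(C#N)[N:4]=[N:1][CH:5]=[CH:3]1`.

The step drawn here, read from left to right, is a 1,3-dipolar cycloaddition of a diazo compound to an alkyne.

What is the molecule that brings three of these atoms? In `C[C:7](C#N)=[N+:4]=[N-:1]` the reacting part is a chain of C7, N4 and N1. C7 is double-bonded to N4, and N4 is double-bonded to N1. N4 bears a formal positive charge, and N1, at the end of the chain, bears a formal negative charge.

What sits on these atoms? C7 carries a methyl group and a cyano group, and no hydrogen. N4 has only its two chain neighbours, and N1 has only N4.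

What is the partner? `[CH:3]#[CH:5]` is the alkyne, with C3 and C5 joined by a triple bond. Each of the two carbons bears one hydrogen and no other group.

Which bonds are new? Two bonds form. C7-C3 forms between the substituted carbon of the diazo compound and one alkyne carbon. N1-C5 forms between the end nitrogen and the other alkyne carbon.

Which of the existing bonds change as drawn? C7-N4 drops to a single bond, and C3-C5 drops from a triple to a double bond. N4-N1 is drawn as a double bond on both sides of the arrow.

What is new in the product? `C[C@@:7]1(C#N)[CH:3]=[CH:5][N:1]=[N:4]1` has a five-membered ring, closed by the two new bonds, and it carries no formal charge. C7 now bears four different neighbours: the methyl group, the cyano group, N4 and C3.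

In this class two molecules meet at the saddle point; level, geometries and harmonic frequencies: B3LYP-D3(BJ)/def2-SVP; ideal gases, 298.15 K, 1 atm each; barriers count from the separated molecules.

A Gibbs free energy of activation adds to the electronic barrier the changes in zero-point energy, thermal enthalpy and, times minus the temperature, entropy.

In electronic energy 13.1 kcal/mol, in free energy 24.5 kcal/mol: this reaction's correction comes to +11.4 kcal/mol.

The entropy term alone comes to +11.4 kcal/mol: at the saddle point two molecules move as one unit, and free motion has turned into vibration.

227 reactions counted for the class: a median correction of +12.8 kcal/mol, four in five between +11.6 kcal/mol and +14.4 kcal/mol; here it lies under that range.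

Adding 12.8 kcal/mol to the electronic barrier of each of these reactions gave the one in free energy to within 1.6 kcal/mol in at least four cases in five: the margin to keep.

13.1 kcal/mol plus 12.8 kcal/mol makes 25.9 kcal/mol; computed: 24.5 kcal/mol; the gap, 1.4 kcal/mol, lies inside the margin; the margin is the longer of that range's two sides from the median, so a reaction beyond the end nearer the median can still lie inside it.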